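`C[C:5]#[N+:4][S-:1].c1csc([CH:9]=[O:7])c1`

Which atom of the dipole `C[C:5]#[N+:4][S-:1]`, carbon C5 or sulfur S1, bonds to the carbonyl carbon C9 of the aldehyde `c1csc([CH:9]=[O:7])c1`?

The answer starts from the structures. The reacting part of the dipole is a chain of three atoms: C5 carries a methyl group and is drawn with a triple bond to N4, N4 carries a formal positive charge, and S1 carries a formal negative charge. The aldehyde brings a double bond between C9 and O7, and C9 stands on a thiophene ring. The two ends of the dipole, C5 and S1, have to meet the two ends of that double bond, C9 and O7, and there are two ways to pair them. Either way a five-membered ring closes.

One pairing is `C[C:5]#[N+:4][S-:1].c1csc([CH:9]=[O:7])c1>>C[C:5]1=[N:4][S:1][O:7][C@@H:9]1c1cccs1`. Here C5-C9 forms and S1-O7 forms. The carbon to dipole carbon path: this way round is one of two ways in which these two partners could add; calculation alone does not settle which way such partners take in an experiment. Its ring runs C5, N4, S1, O7, C9 and back to C5, with the thiophene ring on C9 and a link between sulfur and oxygen inside the ring.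

The other pairing is `C[C:5]#[N+:4][S-:1].c1csc([CH:9]=[O:7])c1>>C[C:5]1=[N:4][S:1][C@H:9](c2cccs2)[O:7]1`. Here C5-O7 forms and S1-C9 forms. This ring runs C5, N4, S1, C9, O7 and back to C5, and C9 now stands between sulfur and oxygen and still carries the thiophene ring. In both products C5-N4 is drawn as a double bond, where the dipole has it triple. The carbon-oxygen double bond of the aldehyde drops to a single bond.

What is open can be put as questions. How long are the new bonds at each transition state? Bond orders are Wiberg bond orders in the IAO basis, at B3LYP-D3(BJ)/def2-SVP. How far has each new bond come on that measure? How high is each barrier, and what separates the two transition states?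

Start with the carbon to dipole carbon path. Here the optimised structure has C5-C9 at 1.95 Å and S1-O7 at 2.38 Å at the transition state of the carbon to dipole carbon path. On bond order, C5-C9 has covered 49% of the way to its product bond order, and S1-O7 has covered 37% of the way to its product bond order.

The carbon to dipole sulfur path comes next. The calculation finds C5-O7 at 1.89 Å and S1-C9 at 2.61 Å at the transition state of the carbon to dipole sulfur path. On bond order, C5-O7 has covered 34% of the way to its product bond order, and S1-C9 has covered 37% of the way to its product bond order.

Now the energies. What follows is electronic energy at ωB97M-V/def2-TZVP on geometries from B3LYP-D3(BJ)/def2-SVP in the gas phase wherever nothing else is named, with each barrier counted from the separated molecules. Going from the carbon to dipole carbon path to the carbon to dipole sulfur path lowers the barrier in electronic energy above the separated molecules at ωB97M-V/def2-TZVP//B3LYP-D3(BJ)/def2-SVP in the gas phase by 14.6 kcal/mol, from 19.6 kcal/mol to 5.0 kcal/mol. The carbon to dipole sulfur path is favoured over the carbon to dipole carbon path, of the paths computed.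

Where does each saddle point stand along its own path? The transition state of the carbon to dipole carbon path is central, while the transition state of the carbon to dipole sulfur path is early.

The two products remain to be placed. For the ring with the sulfur-oxygen link, the calculation gives a reaction energy on the carbon to dipole carbon path of -21.5 kcal/mol in electronic energy between the separate, relaxed molecules of the two sides at ωB97M-V/def2-TZVP//B3LYP-D3(BJ)/def2-SVP in the gas phase. The ring with C9 between sulfur and oxygen comes to a reaction energy on the carbon to dipole sulfur path of -36.4 kcal/mol in electronic energy between the separate, relaxed molecules of the two sides at ωB97M-V/def2-TZVP//B3LYP-D3(BJ)/def2-SVP in the gas phase.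

How high are the two barriers at the level of the geometries themselves? The barrier in electronic energy above the separated molecules at B3LYP-D3(BJ)/def2-SVP in the gas phase on the carbon to dipole sulfur path, 1.6 kcal/mol, is lower than that on the carbon to dipole carbon path, 15.4 kcal/mol.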